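The bond to make in `Fc1ccccc1[C:4](=[CH2:8])[N-:3][N+:5]#[C:7]c1ccccc1>>Fc1ccccc1[C:4]1=[N:3][N:5]=[C:7](c2ccccc2)[CH2:8]1` is C7-C8, which ties the two ends of the chain to each other; no bond has to be broken outright, and the remaining changes are changes of bond type. The starting molecule is an open chain, neutral overall, with two formal charges on neighbouring nitrogens: negative on N3, positive on N5. Its reacting atoms run in one line: C8, C4, N3, N5, C7. C8 is a methylene end with two hydrogens and nothing else on it. C4 is the vinyl carbon that bears nitrogen, and it carries a phenyl ring with a fluorine on the ring carbon next to the point of attachment. C7, at the other end, carries a plain phenyl ring. N3 has only C4 and N5 as neighbours. In the same step, C7-N5 goes from triple to double, C4-C8 drops to a single bond and N3-C4 rises to a double bond, while the formal charges on N3 and N5 disappear. The product is a neutral ring of five atoms, three carbons and two adjacent nitrogens. In it C8 is a ring methylene, bonded to C4 and C7.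

For this reaction's class there is a card (the numbers of one class's reactions, counted together), made from 34 reactions that we computed ourselves; as drawn, each is a 1,5-electrocyclisation of an N-vinyl nitrile imine; these reactions all start from an N-vinyl nitrile imine with phenyl on the nitrile carbon and a group on the vinyl carbon that bears nitrogen. A barrier counts from the minimum at the reactant end of the path; all energies are electronic, at ωB97M-V/def2-TZVP//B3LYP-D3(BJ)/def2-SVP in the gas phase. On the card the middle eight tenths of the barriers run from 11.8 kcal/mol to 14.4 kcal/mol, around a median of 13.3 kcal/mol. Tried on its own members, each left out in turn, the median of the others misses the calculated barrier by 0.8 kcal/mol on the mean; 91% of these estimates lie within two kcal/mol. Left out in its turn, this reaction is given 13.3 kcal/mol. For this reaction the calculation gives a barrier of 12.4 kcal/mol. Against the card's middle eight tenths this barrier lies inside the span. 0.9 kcal/mol too high: so the estimate came out, a miss about as large as the card's mean error of 0.8 kcal/mol. At the saddle point, the card has C7-C8 between 2.39 Å and 2.45 Å in eight of ten reactions and estimates 2.41 Å; calculated: 2.42 Å.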